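Let us put the whole step on the board and read it slowly: `CCC[C:7]#[N+:2][S-:1].CCOC(=O)[C:9]#[CH:6]>>CCC[c:7]1[n:2][s:1][c:9](C(=O)OCC)[cH:6]1`. On the left, C7 carries a propyl chain and is bonded to N2, and N2 is bonded to S1 at the end of that short chain of three atoms. The drawing puts a formal plus charge on N2 and a formal minus charge on S1. In the other molecule, C9 carries the ester group, while its neighbour C6 carries a hydrogen and nothing else. Partner A is `CCC[C:7]#[N+:2][S-:1]`, which bears S1, N2 and C7, and partner B is `[CH:6]#[C:9]C(=O)OCC`, which bears C6 and C9. As drawn, from left to right, this step is a 1,3-dipolar cycloaddition of a nitrile sulfide to an alkyne.

What has to happen follows from the drawing. Two bonds form, C7-C6 and S1-C9, and the product on the right is a five-membered ring. C7-N2 and C6-C9 are drawn as triple bonds on the left, and both end up inside that ring.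

Before we talk about how far anything has come, we need one convention: by bond order is meant the Wiberg bond order in the IAO basis, by charge the IAO charge, at B3LYP-D3(BJ)/def2-SVP.

Now we can ask what a forecaster would make of these structures alone. The forecaster expected C7-C6 to be the shorter new contact at the transition state because both of its ends would be small carbons and C6 would be the open end. It reasoned that large sulfur would form a long bond, so S1-C9 would stay the longer contact. The forecaster judged that the carbon-carbon bond would be further along in bond order. On the height of the climb, the forecaster reasoned that the loss of entropy would be paid already in the complex and that the ester group would activate the alkyne.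

So we go to the saddle point. The optimised structure has a single imaginary frequency of 363i cm-1 and lengths of 2.23 Å for C7-C6 and 2.86 Å for S1-C9 at the transition state. For scale, we set beside these a C7-C6 distance of 1.43 Å at the product end of the path and an S1-C9 distance of 1.73 Å. The blind forecast of 2.20 Å for C7-C6 at the transition state was 0.03 Å too short, which counts as a hit. For the sulfur contact, the forecast of 2.50 Å for S1-C9 was 0.36 Å too short.

How far has each bond come? The saddle point carries a C7-C6 bond order of 0.25 and an S1-C9 bond order of 0.17. The two triple bonds of the left side stand at a C7-N2 bond order of 2.20 and a C6-C9 bond order of 2.59. C7-C6 has covered 20% of the way to its product bond order, and S1-C9 has covered 14% of the way to its product bond order. The blind forecast that C7-C6 would be further along than S1-C9 at the transition state has the numbers leaning in its favour: they put C7-C6 ahead, though not by enough on every measure for a firm call. On average the two forming bonds stand at 17% of their change in bond order at the transition state, and this is an early transition state. The path runs in one stage.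

Which partner gives electrons on the way up? Partner A has given up 0.11 e of charge at the transition state, and partner B has taken up 0.11 e of charge at the transition state. Turning to the frontier orbitals, the gap from the HOMO of partner A to the LUMO of partner B at B3LYP-D3(BJ)/def2-SVP, 4.3 eV, is smaller than the gap from the HOMO of partner B to the LUMO of partner A at B3LYP-D3(BJ)/def2-SVP, 7.5 eV.

That leaves the energy, and we fix our terms here: what follows is free energy (harmonic, 1 atm) at ωB97M-V/def2-TZVP on geometries from B3LYP-D3(BJ)/def2-SVP in the gas phase wherever nothing else is named, with each barrier counted from the complex of the two partners. The climb comes out as a barrier of 16.9 kcal/mol in free energy (harmonic, 1 atm) above the complex of the two partners at ωB97M-V/def2-TZVP//B3LYP-D3(BJ)/def2-SVP in the gas phase. The blind forecast of 12.0 kcal/mol for the barrier in free energy (harmonic, 1 atm) above the complex of the two partners at ωB97M-V/def2-TZVP//B3LYP-D3(BJ)/def2-SVP in the gas phase was 4.9 kcal/mol too low. The step closes with a -77.0 kcal/mol reaction energy in free energy (harmonic, 1 atm) between the minima at the two ends of the path at ωB97M-V/def2-TZVP//B3LYP-D3(BJ)/def2-SVP in the gas phase.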